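`N[C:8](N)=[N:7][C:2](=O)[CH2:9]O`

C9-C8 has to be made and C9-C2 has to be broken in this reaction: `N[C:8](N)=[N:7][C:2](=O)[CH2:9]O>>N[C:8](N)([N:7]=[C:2]=O)[CH2:9]O`.

Sorted by what happens to the bonds, this step stands with steps that start from one molecule, from two public data sets, recomputed at one level, in which likewise a carbon-carbon bond forms, a carbon-carbon bond breaks, a carbon-nitrogen single bond becomes a double bond and a carbon-nitrogen double bond becomes a single bond. The class takes in which changing bonds share an atom and leaves out all else in a structure; in size the members go up to 10 non-hydrogen atoms.

What is the reactant? It is an acylguanidine. C8 is the guanidine carbon, and it bears two amino groups and a double bond to N7. N7 carries C2, the carbonyl carbon of the acyl group. Beside its oxygen, C2 bears the methylene carbon C9, and C9 carries a hydroxyl group.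

Which group changes its neighbour? It is the hydroxymethyl group, bonded through C9. C9-C2 breaks and C9-C8 forms.

What happens along the chain that links C2 and C8? C2-N7 rises to a double bond and C8-N7 drops to a single bond.

Which atoms take part in the ring? C9 is bonded to both C2 and C8 at the saddle point, and N7 joins these two, so the reacting atoms C9, C2, N7 and C8 form a ring of four atoms there.

What is new in the product? It has an isocyanate group, in which C2 bears double bonds to N7 and to its oxygen. C8 is now a saturated carbon that holds N7 and C9 beside its amino groups.

The two barriers are taken from the minimum at the reactant end of the path; one level serves throughout, B3LYP-D3(BJ)/def2-SVP, for geometries and harmonic frequencies too; free energies are for an ideal gas at 1 atm, 298.15 K; in this class one molecule passes through the saddle point. Three terms lead from the electronic barrier to the free energy of activation: zero-point energy, thermal enthalpy, and minus the temperature times the entropy, each as a change. This step's barrier is 65.9 kcal/mol in electronic energy and 63.5 kcal/mol in free energy: a correction of -2.4 kcal/mol. Four in five of 139 counted steps of the class show a correction from -4.0 kcal/mol to -0.6 kcal/mol, median -2.2 kcal/mol; this step's correction lies inside that range. With 2.2 kcal/mol taken off, the electronic barrier met the barrier in free energy within 1.8 kcal/mol in at least four of five counted steps; the same serves for a further step of the class. 65.9 kcal/mol less 2.2 kcal/mol leaves 63.7 kcal/mol; computed: 63.5 kcal/mol; the gap, 0.2 kcal/mol, lies inside the margin.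

How often such an estimate holds was counted on some computed cases of the class; for further cases it may hold less often.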